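Which bonds change in `O=[C:5]=[CH:8]C(F)(F)F.C[C:1]1=[CH:7]C1>>C[C@:1]12C[C@H:7]1[C@@H:8](C(F)(F)F)[C:5]2=O`, and what becomes of its barrier between two kinds of calculation?

The step drawn here, read from left to right, is a [2+2] cycloaddition of a ketene with an alkene to a cyclobutanone.

Two bonds have to be made, C8-C7 and C5-C1, and no bond is broken. Two double bonds change as well: C8-C5 drops to a single bond, and C1-C7 drops to a single bond.

Let us take the molecules in turn and see what each atom brings. The ketene `O=[C:5]=[CH:8]C(F)(F)F` is a short chain. C5 carries a double bond to oxygen and a double bond to C8, and it bears nothing else. C8 bears one hydrogen and the trifluoromethyl group.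

The alkene `C[C:1]1=[CH:7]C1` is a three-membered ring of carbon atoms: C1, C7 and one methylene carbon. The double bond of this ring is C1-C7. C1 bears a methyl group, C7 bears one hydrogen, and the methylene carbon is bonded to both of them.

Now pair the ends. C8-C7 joins the hydrogen-bearing carbon of the ketene to the hydrogen-bearing carbon of the ring. C5-C1 joins the carbon that carries oxygen to the carbon that carries the methyl group.

The product `C[C@:1]12C[C@H:7]1[C@@H:8](C(F)(F)F)[C:5]2=O` has a new four-membered ring made of C1, C7, C8 and C5. This ring shares the C1-C7 bond with the three-membered ring, which stays closed. C5 is now a ring ketone carbon, C8 keeps its hydrogen and its trifluoromethyl group, and the drawing fixes the configuration at C1, C7 and C8.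

Counted from the separated molecules: electronic energies, gas phase, geometries from B3LYP-D3(BJ)/def2-SVP throughout. From B3LYP-D3(BJ)/def2-SVP to ωB97M-V/def2-TZVP this step's barrier goes from 14.9 kcal/mol to 21.4 kcal/mol: by +6.5 kcal/mol. The 86 steps of its class computed alike show +5.5 kcal/mol in the median for that change, eight of ten between +4.8 kcal/mol and +6.7 kcal/mol: this step lies inside that span. A next step of this class computed alike: its barrier at B3LYP-D3(BJ)/def2-SVP plus the class's median, give or take 1.2 kcal/mol, is what to expect at ωB97M-V/def2-TZVP: it held in eight of ten or more of these steps. For this step too the sum came within the allowance: 20.4 kcal/mol, 1.0 kcal/mol from its barrier at ωB97M-V/def2-TZVP.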